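The bonds at stake are those of the reaction `Fc1ccccc1C[S:3][O:2][CH2:7][C:8]#[CH:4]>>Fc1ccccc1C[S@@:3]([CH:4]=[C:8]=[CH2:7])=[O:2]`: C4-S3 forms between the sulfur and the terminal alkyne carbon, and C7-O2 breaks between the oxygen and the propargylic methylene carbon. In the reactant, divalent S3 is singly bonded to O2 and to the methylene carbon of a benzyl group, whose aromatic ring carries a fluorine on the carbon ortho to that methylene. O2 carries C7, a methylene carbon with two hydrogens; C7 is joined to C8, and C8 is triple-bonded to C4, which bears one hydrogen. The five atoms S3, O2, C7, C8 and C4 make up the ring of the transition state. Along the path, C8-C7 rises to a double bond, O2-S3 rises to a double bond, and C4-C8 drops to a double bond. The product is an allene with sulfur on its C4 end and a methylene group at its C7 end, and S3, drawn with a defined configuration, now bears O2, C4 and the benzyl methylene.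

Of this reaction's class 38 reactions are computed by us and summarised on a card (the numbers of one class's reactions, counted together); each is, as drawn, a [2,3]-sigmatropic rearrangement of a propargylic sulfenate to an allenyl sulfoxide; without exception they start from a prop-2-ynyl sulfenate whose sulfur stands on a CH2 group. The level is ωB97M-V/def2-TZVP//B3LYP-D3(BJ)/def2-SVP in the gas phase, the energies are electronic, and a barrier counts from the minimum at the reactant end of the path. Half of the card's barriers lie under 23.1 kcal/mol, half over it; the middle eight tenths reach from 22.3 kcal/mol to 24.0 kcal/mol. Tried on its own members, each left out in turn, the median of the others misses the calculated barrier by 0.5 kcal/mol on the mean; 100% of these estimates lie within two kcal/mol. The other members' median gives this reaction 23.2 kcal/mol. This reaction's own calculation finds a barrier of 22.8 kcal/mol. This reaction's barrier falls inside the span of eight of ten of the card's barriers. The estimate came out 0.4 kcal/mol too high, a miss about as large as the card's mean error of 0.5 kcal/mol. At the saddle point, for C4-S3 the card's middle eight tenths run from 2.27 Å to 2.37 Å, the card's estimate is 2.31 Å, the calculated length 2.36 Å; for C7-O2 the card's middle eight tenths run from 1.83 Å to 1.94 Å, the card's estimate is 1.87 Å, the calculated length 1.88 Å.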